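`COCc1ccc([C:1]#[N+:2][S-:6])cc1.C[CH:9]=[CH2:3]`

Exam question: follow the step below along its path from the reactant end to the product end, and state where the transition state lies and how high the barrier is.

Two bonds have to be made, C1-C9 and S6-C3, in the reaction `COCc1ccc([C:1]#[N+:2][S-:6])cc1.C[CH:9]=[CH2:3]>>COCc1ccc([C:1]2=[N:2][S:6][CH2:3][C@@H:9]2C)cc1`. No bond in this drawing is broken entirely. The triple bond C1-N2 becomes a double bond, and C9-C3 drops to a single bond.

The left partner is `COCc1ccc([C:1]#[N+:2][S-:6])cc1`. A benzene ring stands on C1 and carries a methoxymethyl group in the para position. C1 is joined by the triple bond to N2, and S6 is joined to N2 by a single bond. N2 carries a formal positive charge, S6 a formal negative charge. The other partner is `[CH2:3]=[CH:9]C`, propene. C9 carries the methyl group and C3 is the methylene end of the double bond. The atoms that take up new bonds are the two ends of each partner: C1 and S6 on one side, C9 and C3 on the other.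

The product is `COCc1ccc([C:1]2=[N:2][S:6][CH2:3][C@@H:9]2C)cc1`. It holds a five-membered ring. Going round that ring one meets C1, N2, S6, C3 and C9, and then C1 again. The benzene ring stays on C1, the methyl group stays on C9, and C9 is now a stereocentre. The formal charges on N2 and S6 are gone from the drawing.

The step drawn here, read from left to right, is a 1,3-dipolar cycloaddition of a nitrile sulfide to an alkene. Along the path the bonds change in one stage.

For the energies below, unless something else is named, an energy here is an electronic energy at B3LYP-D3(BJ)/def2-SVP in the gas phase, and a barrier is counted from the complex of the two partners. For the bonds, by bond order is meant the Wiberg bond order in the IAO basis.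

Where on the path does the transition state lie? The transition state comes at 38% of the stretch of the path in which the bonds change. Judged by how far the bond changes have come, the transition state is early. The atoms to look at there are C1 and C9, and S6 and C3: at 38% of the stretch of the path in which the bonds change the electronic energy at B3LYP-D3(BJ)/def2-SVP in the gas phase is 13.5 kcal/mol above the complex of the two partners, with C1-C9 at 2.27 Å (bond order 0.28), S6-C3 at 2.71 Å (0.27).

How high is the barrier? The calculation gives a barrier of 13.5 kcal/mol in electronic energy above the complex of the two partners at B3LYP-D3(BJ)/def2-SVP in the gas phase. Right beside it stands a barrier of 16.2 kcal/mol in electronic energy above the complex of the two partners at ωB97M-V/def2-TZVP//B3LYP-D3(BJ)/def2-SVP in the gas phase.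

C1, C9, S6 and C3 are the atoms to look at once more: at 75% of the stretch of the path in which the bonds change the electronic energy at B3LYP-D3(BJ)/def2-SVP in the gas phase is 5.6 kcal/mol below the complex of the two partners, with C1-C9 at 1.77 Å (bond order 0.82), S6-C3 at 2.38 Å (0.74). At 75% of that stretch the path is not yet at its end: the energy there lies 30.8 kcal/mol above the minimum at the product end of the path. The step has a reaction energy of -36.4 kcal/mol in electronic energy between the minima at the two ends of the path at B3LYP-D3(BJ)/def2-SVP in the gas phase. This step's reaction energy is better taken from ωB97M-V/def2-TZVP, which on the same geometries gives -46.1 kcal/mol.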